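The trifluoromethyl member: `CO[B:4](OC)[CH2:9][C:5]#[CH:1].FC(F)(F)[CH:6]=[O:7]>>CO[B:4](OC)[O:7][C@H:6](C(F)(F)F)[CH:1]=[C:5]=[CH2:9]`. The hydrogen member: `CO[B:4](OC)[CH2:9][C:5]#[CH:1].[CH2:6]=[O:7]>>CO[B:4](OC)[O:7][CH2:6][CH:1]=[C:5]=[CH2:9]`.

The pair shown is made of two reactions of a single class: each time, from left to right as drawn, a propargylboration of an aldehyde, in which the far end of the triple bond takes the carbonyl carbon over a ring of six.

Same in both members: the left-hand side holds one boron compound, where B4 carries two methoxy groups and is joined to the methylene carbon C9, C9 is joined to C5, and C5 is triple-bonded to the terminal carbon C1. The other molecule on that side is a carbonyl compound with C6 double-bonded to O7. The right-hand side of each reaction is a single molecule: an allene chain runs C1, C5, C9 and ends in a methylene at C9, C1 is attached to C6, C6 to O7, and O7 to B4. New on the right: C1-C6 and B4-O7. Gone: C9-B4. C1-C5 drops to a double bond, C5-C9 rises to a double bond, and O7-C6 drops to a single bond.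

The one changed group sits on C6. In the trifluoromethyl member, C6 carries a trifluoromethyl group and a hydrogen on both sides of the reaction; in the hydrogen member, C6 carries two hydrogens on both sides. C6 is one of the atoms whose bonds change, so the varied group stands directly on such an atom, left and right.

Structures are not part of the comparison: reactants and products are those optimised at B3LYP-D3(BJ)/def2-SVP for both levels; what is compared throughout is the electronic reaction energy in the gas phase; either member's reaction energy is a difference between the separate, relaxed molecules of the two sides: right-hand side less left-hand side; which member has the lower, that is the more negative, reaction energy is said only for differences above 1.0 kcal/mol.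

At M06-2X/def2-TZVP the trifluoromethyl member shows a reaction energy of -54.9 kcal/mol, the hydrogen member one of -51.3 kcal/mol; the two differ by 3.6 kcal/mol, with the trifluoromethyl member the lower.

At ωB97M-V/def2-TZVP, -52.9 kcal/mol is computed as the reaction energy of the trifluoromethyl member, -48.8 kcal/mol as that of the hydrogen member: the trifluoromethyl member is lower in reaction energy by 4.1 kcal/mol.

The difference, the hydrogen member's reaction energy less the trifluoromethyl member's, is what a formal exchange would cost or give: the hydrogen member's reaction forwards together with the trifluoromethyl member's backwards.

The shifts from M06-2X/def2-TZVP to ωB97M-V/def2-TZVP are +2.0 kcal/mol (the trifluoromethyl member) and +2.5 kcal/mol (the hydrogen member); the difference between the two changes by 0.5 kcal/mol, from +3.6 kcal/mol to +4.1 kcal/mol.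

Within the class (37 counted pairs from 41 reactions), a reaction energy shifts by 1.7 kcal/mol in the median, a difference by 0.5 kcal/mol (sizes only); eight in ten differences change by 0.7 kcal/mol at most; for the 30 pairs that can be ranked at M06-2X/def2-TZVP, the ranking at ωB97M-V/def2-TZVP is the same in 25, reversed in none and too close to call in 5; the pairs counted for the class include this pair.

If a further pair from the class is to be judged, take the difference as it stands at M06-2X/def2-TZVP and use that value at ωB97M-V/def2-TZVP: eight pairs out of ten stay within 0.7 kcal/mol; of the 30 ranked pairs the ranking survives in 25; for a single reaction energy the median shift is 1.7 kcal/mol: at least twice a difference's 0.5 kcal/mol; whether either level is right in itself, these counts do not say.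

Held against that rule, this pair's difference changes by 0.5 kcal/mol, within the rule's 0.7 kcal/mol; and the trifluoromethyl member keeps the lower reaction energy from M06-2X/def2-TZVP to ωB97M-V/def2-TZVP.

How often such an estimate holds was counted on some computed cases of the class; for further cases it may hold less often.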